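Which bonds have to be made and broken in `Br[C:4]#[N+:2][O-:7].CN(C)[C:5]#[N:6]>>CN(C)[c:5]1[o:7][n:2][c:4](Br)[n:6]1`, and what barrier does the calculation give for this step?

As drawn, from left to right, this step is a 1,3-dipolar cycloaddition of a nitrile oxide to a nitrile.

Two bonds have to be made, C4-N6 and O7-C5, and no bond breaks outright. The partner that supplies C4 is the nitrile oxide `[O-:7][N+:2]#[C:4]Br`, with C4, N2 and O7 in a row. C4 bears bromine and is joined to N2 by a triple bond, N2 carries a formal positive charge, and O7, bonded to N2 alone, carries a formal negative charge. The other partner is dimethylcyanamide `CN(C)[C:5]#[N:6]`. Its C5 bears a dimethylamino group and is joined by a triple bond to N6, which has no other neighbour. The carbon end of the nitrile oxide, C4, is to bond to N6, and its oxygen end, O7, to C5. C4-N2 and N6-C5 are the two triple bonds of the step, and neither stays triple in the product. N2-O7 is drawn as a single bond on both sides. At the saddle point the reacting atoms form a ring of five atoms.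

The product `CN(C)[c:5]1[n:6][c:4](Br)[n:2][o:7]1` is a neutral oxadiazole. Its new five-membered ring runs O7, N2, C4, N6, C5, with C4 bearing the bromine between N2 and N6, and C5 bearing the dimethylamino group between N6 and O7. The formal charges of the nitrile oxide are gone.

Both barriers are electronic energies in the gas phase, counted from the separated molecules, on geometries from B3LYP-D3(BJ)/def2-SVP. 13.4 kcal/mol at M06-2X/def2-TZVP, 10.5 kcal/mol at ωB97M-V/def2-TZVP: this step's barrier moves by -2.9 kcal/mol between the two. Its class, 63 steps computed alike, has a median of -2.9 kcal/mol for that change, with eight of ten from -3.3 kcal/mol to -2.3 kcal/mol: this step lies inside that span. The barrier at M06-2X/def2-TZVP with the class's median added came within 0.6 kcal/mol of the barrier at ωB97M-V/def2-TZVP in eight of ten or more of these steps: allow for as much on a next step of the class. For this step too the sum came within the allowance: 10.5 kcal/mol, 0.0 kcal/mol from its barrier at ωB97M-V/def2-TZVP; taken as it is, the barrier at M06-2X/def2-TZVP misses that at ωB97M-V/def2-TZVP by 2.9 kcal/mol; this step is one of the 63 steps counted.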